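`C[C:2](C)(C)[CH:4](C[OH:8])[C:6](O)=[O:7]`

Notes to self on this rearrangement. Bonds to make: C6-C2 forms, C4-O8 forms, O7-H8 forms. Bonds to give up: C2-C4 breaks and O8-H8 breaks. The starting acid is `C[C:2](C)(C)[CH:4](C[OH:8])[C:6](O)=[O:7]` and the product is `C[C:2](C)(C)[C:6](O)([OH:7])[CH:4]1C[O:8]1`.

Reading the drawing forward. C4 carries three things that matter: the tert-butyl carbon C2, the carboxyl carbon C6, and the methylene group that holds the hydroxyl oxygen O8. In the product C2 has left C4 and sits on C6 next door. The site it vacates on C4 is taken by O8, and with the methylene carbon in between this closes a three-membered ring, the epoxide. O8 hands its hydrogen H8 to the carbonyl oxygen O7. C6-O7 drops to a single bond, so C6 ends with two hydroxyl groups, the tert-butyl group and the epoxide carbon C4. At the saddle point the reacting atoms form a ring of six atoms.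

All of this is drawn as one step, and the geometries of the saddle point and of the minima on both sides come from B3LYP-D3(BJ)/def2-SVP. The other levels are single points on those structures. Questions I want answered for later: how high is the barrier at the geometry's own level? What does each of the other levels give for it? What is the reaction energy at each level? How large is each shift against the geometry's own level, and in which direction?

Convention before any energy: barriers are counted from the minimum at the reactant end of the path; unless something else is named they are given in electronic energy, in the gas phase, at B3LYP-D3(BJ)/def2-SVP.

For the climb itself, keeping the structures of the saddle point and of the minima on both sides as B3LYP-D3(BJ)/def2-SVP gave them, the barrier in electronic energy above the minimum at the reactant end of the path in the gas phase is 90.1 kcal/mol at B3LYP-D3(BJ)/def2-SVP, 90.4 kcal/mol at B3LYP/def2-SVP, 93.9 kcal/mol at M06-2X/def2-TZVP and 93.1 kcal/mol at ωB97M-V/def2-TZVP.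

Now the two ends of the path. At the geometry's own level the calculation finds a reaction energy in electronic energy between the minima at the two ends of the path at B3LYP-D3(BJ)/def2-SVP in the gas phase that comes to 36.6 kcal/mol. With the dispersion term left off there is a reaction energy in electronic energy between the minima at the two ends of the path at B3LYP/def2-SVP//B3LYP-D3(BJ)/def2-SVP in the gas phase that comes to 36.1 kcal/mol. The next single point has a reaction energy in electronic energy between the minima at the two ends of the path at M06-2X/def2-TZVP//B3LYP-D3(BJ)/def2-SVP in the gas phase that comes to 31.0 kcal/mol. The remaining one yields a reaction energy in electronic energy between the minima at the two ends of the path at ωB97M-V/def2-TZVP//B3LYP-D3(BJ)/def2-SVP in the gas phase that comes to 33.6 kcal/mol.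

Then the shifts in the barrier, levels in the same order. To start, set against B3LYP-D3(BJ)/def2-SVP, B3LYP/def2-SVP//B3LYP-D3(BJ)/def2-SVP moves the barrier, counted from the minimum at the reactant end of the path, by 0.3 kcal/mol, which counts as about the same, both in electronic energy in the gas phase. Next, set against B3LYP-D3(BJ)/def2-SVP, M06-2X/def2-TZVP//B3LYP-D3(BJ)/def2-SVP raises the barrier, counted from the minimum at the reactant end of the path, by 3.8 kcal/mol, both in electronic energy in the gas phase. And finally, set against B3LYP-D3(BJ)/def2-SVP, ωB97M-V/def2-TZVP//B3LYP-D3(BJ)/def2-SVP raises the barrier, counted from the minimum at the reactant end of the path, by 3.0 kcal/mol, both in electronic energy in the gas phase.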